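Look at what sits on the reacting atoms in this step: `CCC[C:3]#[N+:5][N-:9]C.COC(=O)[C:8]#[N:1]>>CCC[c:3]1[n:5][n:9](C)[c:8](C(=O)OC)[n:1]1`. On the left, a propyl group sits on C3 and a methyl group sits on N9. Between those two atoms stands N5, which carries the positive formal charge, while N9 carries the negative one. In the second molecule, the methyl ester group sits on C8, and C8 is triply bonded to N1. As drawn, from left to right, this step is a 1,3-dipolar cycloaddition of a nitrile imine to a cyano group. Which bonds must form? C3-N1 forms, and N9-C8 forms. The drawn product, `CCCc1nc(C(=O)OC)n(C)n1`, has a five-membered ring.

Now, how high is the barrier of this step? And is there one number for it, or several? Unless something else is named, an energy here is an electronic energy at ωB97M-V/def2-TZVP on geometries from B3LYP-D3(BJ)/def2-SVP in the gas phase and a barrier is counted from the complex of the two partners. For this saddle point, the calculation gives a barrier that comes to 9.3 kcal/mol in electronic energy above the complex of the two partners at ωB97M-V/def2-TZVP//B3LYP-D3(BJ)/def2-SVP in the gas phase.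

Let's climb the ladder of energies, one kind at a time. The next rung carries a barrier that comes to 9.0 kcal/mol in electronic energy with zero-point energy above the complex of the two partners at ωB97M-V/def2-TZVP//B3LYP-D3(BJ)/def2-SVP in the gas phase. What is the enthalpy of activation? It is the heat you must supply at constant pressure to take the starting point to the saddle point, with the vibrational, rotational and translational energy of both counted in. On that rung, the step has a barrier that comes to 8.3 kcal/mol in enthalpy above the complex of the two partners at ωB97M-V/def2-TZVP//B3LYP-D3(BJ)/def2-SVP in the gas phase. Going from electronic energy to enthalpy at B3LYP-D3(BJ)/def2-SVP in the gas phase moves the barrier, counted from the complex of the two partners, by 1.0 kcal/mol: the two values count as about the same.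

And the free energy? The calculation arrives at a barrier that comes to 9.7 kcal/mol in free energy (harmonic, 1 atm) above the complex of the two partners at ωB97M-V/def2-TZVP//B3LYP-D3(BJ)/def2-SVP in the gas phase. Going from electronic energy to free energy (harmonic, 1 atm) at B3LYP-D3(BJ)/def2-SVP in the gas phase moves the barrier, counted from the complex of the two partners, by 0.4 kcal/mol: the two values count as about the same. Now treat the low modes differently, and you read a barrier that comes to 9.7 kcal/mol in free energy (low modes after Grimme, 1 atm) above the complex of the two partners at ωB97M-V/def2-TZVP//B3LYP-D3(BJ)/def2-SVP in the gas phase. Go back to the harmonic treatment and switch the standard state: you find a barrier that comes to 9.7 kcal/mol in free energy (harmonic, 1 M) above the complex of the two partners at ωB97M-V/def2-TZVP//B3LYP-D3(BJ)/def2-SVP in the gas phase. Make both switches at once, and the saddle point stands at a barrier that comes to 9.7 kcal/mol in free energy (low modes after Grimme, 1 M) above the complex of the two partners at ωB97M-V/def2-TZVP//B3LYP-D3(BJ)/def2-SVP in the gas phase.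

Where does the step lead? The step has a reaction energy of -86.2 kcal/mol in electronic energy between the minima at the two ends of the path at ωB97M-V/def2-TZVP//B3LYP-D3(BJ)/def2-SVP in the gas phase. The same step has a reaction energy of -81.5 kcal/mol in electronic energy between the minima at the two ends of the path at B3LYP-D3(BJ)/def2-SVP in the gas phase.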